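Given `C/[C:1](=[CH:6]/[CH:7]=[N:9]/C(F)F)[O:4][SiH:8](C)C>>C[C:1](/[CH:6]=[CH:7]\[N:9](C(F)F)[SiH:8](C)C)=[O:4]`, which bonds have to be made and which broken, and what stands on each side of the arrow?

N9-Si8 has to be made, and O4-Si8 has to be broken. As drawn, from left to right, this step is a 1,5-shift of a silyl group from oxygen to nitrogen.

Start on the left, with a silyl enol ether joined to an imine. C1 carries a methyl group and O4, and it is double-bonded to C6. O4 holds Si8, which bears one hydrogen and two methyl groups. C6 and C7 carry one hydrogen each, and C7 is double-bonded to N9, whose other partner is a difluoromethyl group. As drawn, O4 and C7 stand on the same side of the double bond at C1.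

On the right stands a methyl ketone with an enamine attached to its carbonyl carbon, C1. C1-O4 rises to a double bond, and O4 is left as a carbonyl oxygen with no silicon on it. C6-C1 drops to a single bond. C7-C6 rises to a double bond, with C1 and N9 drawn on the same side of it. N9-C7 drops to a single bond. N9 now has three partners: C7, the difluoromethyl group and Si8.

One set of geometries, optimised at B3LYP-D3(BJ)/def2-SVP, serves both levels; the comparison is of electronic energies in the gas phase; each reaction energy is taken between the reactant and the product, each at its lowest located minimum. At M06-2X/def2-TZVP this step's reaction energy is 0.8 kcal/mol; at ωB97M-V/def2-TZVP it is -1.1 kcal/mol, a shift of -1.9 kcal/mol; so the reaction energy changes sign with the level. For this class (66 counted steps), the shift has its median at -1.4 kcal/mol; -2.1 kcal/mol to -0.7 kcal/mol holds eight of ten; among those counted, this step lies inside that span. On a further step of the class, the estimate of the reaction energy at ωB97M-V/def2-TZVP is the value at M06-2X/def2-TZVP less 1.4 kcal/mol, give or take 0.7 kcal/mol, that span's farthest reach from its median; the margin tells how well the one level can stand in for the other in this class, not how accurate either is. Applied to this step, the rule turns 0.8 kcal/mol into -0.6 kcal/mol (less 1.4 kcal/mol), where ωB97M-V/def2-TZVP gives -1.1 kcal/mol, a gap of 0.5 kcal/mol, inside the margin.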